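Which bonds are broken and made in `COC[C:10]1=[C:7](C)[C@:3]2(C)[N:11]=[N:1][C@H:4]1[N:8]=[N:5]2>>COC[c:10]1[cH:4][n:1][n:11][c:3](C)[c:7]1C.[N:8]#[N:5]`, and what sits at the reacting atoms?

As drawn, from left to right, this step is a retro-Diels-Alder loss of dinitrogen from the bicyclic adduct of an azine and an alkyne.

C3-N5 and N8-C4 have to be broken, and no pair of atoms that is unbonded in the reactant is joined on the product side. The reactant is a bicycle with C3 and C4 as its bridgeheads. Three bridges of two atoms each span them: the carbon pair C7 and C10, the nitrogen pair N1 and N11, and the nitrogen pair N5 and N8, each pair joined by a double bond. C3 carries a methyl group and C4 a hydrogen; next to them, C7 bears a methyl group and C10 a methoxymethyl group. With C3-N5 and N8-C4 broken, the N5 and N8 bridge is the dinitrogen molecule of the product side, and N5-N8, a double bond in the reactant, is a triple bond there. The other product is a pyridazine, a six-membered ring that runs C3, C7, C10, C4, N1, N11. C3-N11, C3-C7, C4-N1 and C4-C10, drawn single in the reactant, gain double-bond character in this ring. N1-N11 and C7-C10, drawn double in the reactant, stand in it as ring bonds.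

A reaction energy is the difference between the separate, relaxed molecules of the two sides; the energies are electronic, in the gas phase; both levels are run on one set of geometries, from B3LYP-D3(BJ)/def2-SVP. This step's reaction energy reads -62.1 kcal/mol at M06-2X/def2-TZVP and -60.0 kcal/mol at ωB97M-V/def2-TZVP: the reaction energy shifts by +2.1 kcal/mol. Among the 54 steps counted for this class, the shift has its median at +2.0 kcal/mol; +1.7 kcal/mol to +2.2 kcal/mol holds eight of ten; among those counted, this step lies inside that span. For a further step of this class, the estimate of the reaction energy at ωB97M-V/def2-TZVP is the value at M06-2X/def2-TZVP plus 2.0 kcal/mol, give or take 0.3 kcal/mol, as far as that span reaches from the median; what the margin covers is the shift's spread among the counted steps, not the error of either level. Applied to this step, the rule turns -62.1 kcal/mol into -60.1 kcal/mol (plus 2.0 kcal/mol); at ωB97M-V/def2-TZVP the calculation gives -60.0 kcal/mol; the two values lie 0.1 kcal/mol apart, inside the margin; if the 2.0 kcal/mol is left out, the gap comes to 2.1 kcal/mol.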